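I start with what the drawing tells me: `N#CC[N:8]=[N+:5]=[N-:9].CO[C:7]#[C:1]C>>CO[c:7]1[n:9][n:5][n:8](CC#N)[c:1]1C`. In the azide, N8 is the nitrogen that carries the side chain, a methylene bearing a cyano group. N9 is the far end of the three-nitrogen chain, and N5 stands between them. On the alkyne, C7 carries a methoxy group and C1 carries a methyl group. In the product, C7, with its methoxy group, is bonded to N9, and C1, with its methyl group, is bonded to N8, the nitrogen with the side chain.

As drawn, from left to right, this step is a 1,3-dipolar cycloaddition of an azide to an alkyne.

The new bonds are N8-C1 and N9-C7. The product, `COc1nnn(CC#N)c1C`, has a five-membered ring of three nitrogens and two carbons.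

Anyone planning this reaction wants a figure for the barrier, and that raises some plain questions. How high is the saddle point on the way to the ring? How much does that figure move when the same structures are scored by a different method? Where does the step end in energy?

I need one convention for the figures: energies are given in electronic energy at ωB97M-V/def2-TZVP//B3LYP-D3(BJ)/def2-SVP in the gas phase, unless something else is named, and a barrier is counted from the complex of the two partners. For this saddle point the calculation finds a barrier in electronic energy above the complex of the two partners at ωB97M-V/def2-TZVP//B3LYP-D3(BJ)/def2-SVP in the gas phase that comes to 28.6 kcal/mol.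

That is one number for one saddle point. The structures can stay as they are while the method that scores them changes. Keeping the structures of the saddle point and of the minima on both sides as B3LYP-D3(BJ)/def2-SVP gave them, the barrier in electronic energy above the complex of the two partners in the gas phase is 23.8 kcal/mol at B3LYP-D3(BJ)/def2-SVP, 29.7 kcal/mol at M06-2X/6-311+G(d,p), 28.2 kcal/mol at M06-2X/6-31G(d), 27.6 kcal/mol at ωB97X-D/def2-SVP and 28.6 kcal/mol at ωB97M-V/def2-TZVP.

Next I read these against the level that supplied the structures, one at a time. Set against B3LYP-D3(BJ)/def2-SVP, M06-2X/6-31G(d)//B3LYP-D3(BJ)/def2-SVP raises the barrier, counted from the complex of the two partners, by 4.4 kcal/mol, both in electronic energy in the gas phase. Next, set against B3LYP-D3(BJ)/def2-SVP, M06-2X/6-311+G(d,p)//B3LYP-D3(BJ)/def2-SVP raises the barrier, counted from the complex of the two partners, by 5.9 kcal/mol, both in electronic energy in the gas phase. Last in this round, set against B3LYP-D3(BJ)/def2-SVP, ωB97X-D/def2-SVP//B3LYP-D3(BJ)/def2-SVP raises the barrier, counted from the complex of the two partners, by 3.8 kcal/mol, both in electronic energy in the gas phase.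

That leaves the end of the path, where the ring stands.

This step has a -74.3 kcal/mol reaction energy in electronic energy between the minima at the two ends of the path at B3LYP-D3(BJ)/def2-SVP in the gas phase.

The same step shows a -76.4 kcal/mol reaction energy in electronic energy between the minima at the two ends of the path at ωB97M-V/def2-TZVP//B3LYP-D3(BJ)/def2-SVP in the gas phase.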